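I start with what is drawn. The reactant is `CC(=O)/C=C\C=C\O`, with labels `C[C:1](/C=C\[CH:3]=[CH:2]\O)=[O:8]`. C1 is a ketone carbon. It carries a methyl group and the double-bonded oxygen O8. On its other side sits a two-carbon alkene bridge, and that bridge ends at C3. C3 is double-bonded to C2, and C2 carries a hydroxyl group. The product is `CC12C=CC1C(O)O2`.

Now the bonds. C1-C3 forms. C2-O8 forms. C2-C3 drops to a single bond. C1-O8 drops to a single bond. The four reacting atoms make a ring of four atoms, containing O8. C1, the two bridge carbons and C3 make a second ring of four atoms. The two rings share the C1-C3 edge.

What would one expect from this alone? The forecaster reasoned that C1 should take electrons and that C3 should give them. It reasoned that C2 could carry positive charge next to its hydroxyl group. The forecaster therefore expected C1-C3 to change before C2-O8. It pictured O8 swinging onto C2 only afterwards, so that the path would run in two stages through one transition state. The forecaster thought that two fused small rings should make the step costly in energy, and it therefore expected a late transition state. A forbidden ring closure and the loss of conjugation should, the forecaster argued, put the barrier high.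

Now I walk the path. I fix my conventions. For the energies: unless something else is named, an energy here is an electronic energy at B3LYP-D3(BJ)/def2-SVP in the gas phase, and a barrier is counted from the minimum at the reactant end of the path. For the bonds: the bond orders are of Wiberg's kind, in the IAO basis.

I look at the start of the stretch and ask where the two pairs of atoms stand. The calculation gives that at 4% of the stretch of the path in which the bonds change the electronic energy at B3LYP-D3(BJ)/def2-SVP in the gas phase is 44.0 kcal/mol above the minimum at the reactant end of the path, with C1-C3 at 2.20 Å (bond order 0.09), C2-O8 at 2.20 Å (0.03).

Next I want the top. Where does it lie? By the calculation, the transition state comes at 41% of the stretch of the path in which the bonds change. On the position: the blind forecast that the transition state would be late does not hold: judged by how far the bond changes have come, the transition state is central.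

How high is it? The calculation gives a 68.0 kcal/mol barrier in electronic energy above the minimum at the reactant end of the path at B3LYP-D3(BJ)/def2-SVP in the gas phase. On the same geometries the second method yields a 63.3 kcal/mol barrier in electronic energy above the minimum at the reactant end of the path at ωB97M-V/def2-TZVP//B3LYP-D3(BJ)/def2-SVP in the gas phase. On the height: the blind forecast of 52.0 kcal/mol for the barrier in electronic energy above the minimum at the reactant end of the path at B3LYP-D3(BJ)/def2-SVP in the gas phase came out 16.0 kcal/mol too low.

Now the two new bonds, each by its own midpoint. For the carbon-carbon bond, the calculation finds that C1-C3 reaches half of its change at 40% of the stretch of the path in which the bonds change. For the carbon-oxygen bond, it finds that C2-O8 reaches half of its change at 50% of that stretch. On the sequence: the blind forecast that C1-C3 would change before C2-O8 along the path has the numbers leaning in its favour: they put C1-C3 ahead, though not by enough on every measure for a firm call. On the shape of the path: the forecast that the path would run in two stages does not hold: the path runs in one stage.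

I move on to the product end. There I look at the same two distances and at the energy that remains. The calculation gives that at 93% of the stretch of the path in which the bonds change the electronic energy at B3LYP-D3(BJ)/def2-SVP in the gas phase is 38.1 kcal/mol above the minimum at the reactant end of the path, with C1-C3 at 1.62 Å (bond order 0.90), C2-O8 at 1.58 Å (0.84).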